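On seeing `C[C:8](=[O:2])/[CH:7]=[CH:3]/Cl.CCO[CH:1]=[CH2:9]>>CCO[C@@H:1]1[O:2][C:8](C)=[CH:7][C@@H:3](Cl)[CH2:9]1`, the forecaster thought of the chain from O2 through C8 and C7 to C3 as the four-atom partner and of C1 and C9 as the two-atom partner. The step drawn here, read from left to right, is a hetero-Diels-Alder reaction of a heterodiene with an alkene. In the drawing, partner A is `C[C:8](=[O:2])/[CH:7]=[CH:3]/Cl`, which bears O2, C3, C7 and C8, and partner B is `[CH2:9]=[CH:1]OCC`, which bears C1 and C9. Partner A carries a chlorine on C3 and a methyl group on C8, and partner B carries an ethoxy group on C1. Two bonds form, C3-C9 and O2-C1. Walking round the ring of the product from O2, one meets C8, C7, C3, C9 and C1, and C1 closes back onto O2, so the product is a six-membered ring with one oxygen in it. The ethoxy group ends on the carbon next to the ring oxygen, and the chlorine stays on C3. In this ring C7-C8 rises to a double bond, while C3-C7, C8-O2 and C9-C1 each drop to a single bond.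

The forecaster reasoned that the carbonyl and the chlorine would pull electron density away from partner A. It reasoned that the ether oxygen would push density onto C9. The forecaster judged C3 to be the electrophilic terminus of partner A. C9 should therefore reach toward C3 as the nucleophilic end of partner B. C1 was thought to be positively polarized and matched with O2. The forecaster concluded that C3-C9 would be the shorter contact at the saddle point and that O2-C1 would still be a long one. The forecaster argued that this match in polarity should bring the barrier below that of a plain thermal reaction between unactivated partners. It reasoned that an exothermic ring closure should not demand much geometric reorganization before the saddle point, and it expected an early transition state.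

How far apart do the reacting atoms stand at the saddle point? The computed structure has C3-C9 measuring 2.00 Å at the transition state. The forecast of 2.05 Å for C3-C9 came out 0.05 Å too long, which counts as a hit. Once the ring is closed, the same pair of atoms shows C3-C9 measuring 1.52 Å at the product end of the path. The oxygen end of the new ring comes next. The optimised saddle point has O2-C1 measuring 2.32 Å at the transition state. The forecast of 2.75 Å for O2-C1 came out 0.43 Å too long. In the closed ring this pair shows O2-C1 measuring 1.43 Å at the product end of the path.

The next question is the height of the climb to this geometry. Unless the sentence names something else, read every energy as electronic energy at B3LYP-D3(BJ)/def2-TZVP on geometries from B3LYP-D3(BJ)/def2-SVP in the gas phase and every barrier as measured from the complex of the two partners. On the geometries optimised at B3LYP-D3(BJ)/def2-SVP, the saddle point's and those of the minima on both sides, the barrier in electronic energy above the complex of the two partners in the gas phase comes to 18.0 kcal/mol at B3LYP-D3(BJ)/def2-SVP, 20.1 kcal/mol at M06-2X/6-31G(d), 15.6 kcal/mol at PBE0-D3(BJ)/def2-SVP, 21.8 kcal/mol at ωB97X-D/6-311+G(d,p) and 19.3 kcal/mol at B3LYP-D3(BJ)/def2-TZVP. The blind forecast of 17.5 kcal/mol for the barrier in electronic energy above the complex of the two partners at B3LYP-D3(BJ)/def2-TZVP//B3LYP-D3(BJ)/def2-SVP in the gas phase came out 1.8 kcal/mol too low, which counts as a hit. Beyond the saddle point the path ends at the ring, with a reaction energy of -23.6 kcal/mol at B3LYP-D3(BJ)/def2-TZVP//B3LYP-D3(BJ)/def2-SVP in the gas phase, in electronic energy, between the minima at the two ends of the path.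

Which way does electron density move between the two molecules? The frontier orbitals open that account. Partner B has the HOMO of partner B at -6.1 eV at B3LYP-D3(BJ)/def2-SVP, and partner A has the LUMO of partner A at -1.9 eV at B3LYP-D3(BJ)/def2-SVP. The gap from the HOMO of partner A to the LUMO of partner B at B3LYP-D3(BJ)/def2-SVP, 7.9 eV, is larger than the gap from the HOMO of partner B to the LUMO of partner A at B3LYP-D3(BJ)/def2-SVP, 4.2 eV. By bond order is meant the Wiberg bond order in the IAO basis, by charge the IAO charge, at B3LYP-D3(BJ)/def2-SVP. Partner B has given up 0.30 e of charge at the transition state, and partner A has taken up 0.30 e of charge at the transition state. The oxygen atom of the chain opens the path with a charge of -0.44 e on O2 at the reactant end of the path and arrives at a charge of -0.52 e on O2 at the transition state. Its future partner in the ring opens with a charge of 0.07 e on C1 at the reactant end of the path and arrives at a charge of 0.17 e on C1 at the transition state.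

How far have the bonds come at the saddle point? The two new bonds show a C3-C9 bond order of 0.50 and an O2-C1 bond order of 0.18. The chain of partner A has a C3-C7 bond order of 1.36, a C7-C8 bond order of 1.32 and a C8-O2 bond order of 1.51. Partner B keeps a C9-C1 bond order of 1.39. C3-C9 has covered 50% of the way to its product bond order, and O2-C1 has covered 20% of the way to its product bond order. On average the two forming bonds stand at 35% of their change in bond order. The same geometry carries a synchronicity of 0.57 at the transition state. The path runs in one stage. Along the path O2-C1 lags behind C3-C9. The blind forecast that the transition state would be early holds: the transition state is early. On the same geometries the more reliable ωB97M-V/def2-TZVP gives this step a barrier of 22.5 kcal/mol and a reaction energy of -31.1 kcal/mol.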